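How high is the barrier of this step, when so many different numbers get quoted for it?

Take the step as drawn: `[CH:5]#[N+:2][NH-:6].C/[CH:3]=[CH:7]\[N+](=O)[O-]>>C[C@@H:3]1[CH:5]=[N:2][NH:6][C@@H:7]1[N+](=O)[O-]`. The nitro group sits on C7 and the methyl group on C3, the two carbons of the alkene. In the other partner, C5 carries one hydrogen, N6 carries one hydrogen and a formal negative charge, and N2 between them carries a formal positive charge. The step drawn here, read from left to right, is a 1,3-dipolar cycloaddition of a nitrile imine to an alkene. Two new bonds, C5-C3 and N6-C7, form and close a ring of five atoms, C5-N2 drops from a triple to a double bond, and C3-C7 drops to a single bond.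

The forecaster reasoned that the nitro group would pull the barrier down against a plain alkene by shrinking the orbital gap. The methyl group on C3 should push it back up a little. The forecaster judged the nitrile imine to be a high-energy species. It expected two pi bonds to give way to two new single bonds and the step to run strongly downhill. Losing the conjugation of the nitro group should cost little.

Now for the numbers. Here the level is ωB97M-V/def2-TZVP//B3LYP-D3(BJ)/def2-SVP in the gas phase, energies are told in electronic energy and a barrier is measured from the separated molecules, save where something else is named. Starting from the bare electronic energy, the calculation arrives at a 5.0 kcal/mol barrier at ωB97M-V/def2-TZVP//B3LYP-D3(BJ)/def2-SVP in the gas phase, in electronic energy, above the separated molecules. The blind forecast of 7.0 kcal/mol for the barrier in electronic energy above the separated molecules at ωB97M-V/def2-TZVP//B3LYP-D3(BJ)/def2-SVP in the gas phase turned out 2.0 kcal/mol too high, which counts as a hit.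

That is one number of several for the same saddle point. Zero-point energy brings us to a 6.5 kcal/mol barrier at ωB97M-V/def2-TZVP//B3LYP-D3(BJ)/def2-SVP in the gas phase, in electronic energy with zero-point energy, above the separated molecules. Enthalpy brings a 5.8 kcal/mol barrier at ωB97M-V/def2-TZVP//B3LYP-D3(BJ)/def2-SVP in the gas phase, in enthalpy, above the separated molecules.

The free energy of activation is the difference in free energy between the saddle point and the starting point, the quantity that enters the rate of a step. The harmonic treatment yields an 18.2 kcal/mol barrier at ωB97M-V/def2-TZVP//B3LYP-D3(BJ)/def2-SVP in the gas phase, in free energy (harmonic, 1 atm), above the separated molecules. Treating the low modes after Grimme yields an 18.4 kcal/mol barrier at ωB97M-V/def2-TZVP//B3LYP-D3(BJ)/def2-SVP in the gas phase, in free energy (low modes after Grimme, 1 atm), above the separated molecules. The standard state is one further choice, and the harmonic value for it is a 16.4 kcal/mol barrier at ωB97M-V/def2-TZVP//B3LYP-D3(BJ)/def2-SVP in the gas phase, in free energy (harmonic, 1 M), above the separated molecules. With the low modes after Grimme, the same choice gives a 16.5 kcal/mol barrier at ωB97M-V/def2-TZVP//B3LYP-D3(BJ)/def2-SVP in the gas phase, in free energy (low modes after Grimme, 1 M), above the separated molecules.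

Then ask where the count begins. So far every barrier began at the separated molecules. The two partners also form a complex, a minimum at the reactant end of the path. Counted from there, the calculation puts a 9.6 kcal/mol barrier at ωB97M-V/def2-TZVP//B3LYP-D3(BJ)/def2-SVP in the gas phase, in electronic energy, above the complex of the two partners. The free-energy counterpart is an 11.2 kcal/mol barrier at ωB97M-V/def2-TZVP//B3LYP-D3(BJ)/def2-SVP in the gas phase, in free energy (low modes after Grimme, 1 M), above the complex of the two partners.

Where does the step lead? The path ends with a -67.0 kcal/mol reaction energy at ωB97M-V/def2-TZVP//B3LYP-D3(BJ)/def2-SVP in the gas phase, in electronic energy, between the minima at the two ends of the path. The two sides show a -71.6 kcal/mol reaction energy at ωB97M-V/def2-TZVP//B3LYP-D3(BJ)/def2-SVP in the gas phase, in electronic energy, between the separate, relaxed molecules of the two sides. The blind forecast of -52.0 kcal/mol for the reaction energy in electronic energy between the separate, relaxed molecules of the two sides at ωB97M-V/def2-TZVP//B3LYP-D3(BJ)/def2-SVP in the gas phase turned out 19.6 kcal/mol too high.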